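Looking at `C=[CH:2][c:4]1[cH:9][c:6]1=O` and `[CH:9]#[C:4][C:6](=O)[CH:2]=C`, the forecaster thought of a vinyl group sliding from one ring carbon onto its neighbour while the ring opens. The drawn structures say this much. The starting material has a three-membered ring made of C4, C9 and the carbonyl carbon C6, and the vinyl carbon C2 hangs on C4. In the product C2 is attached to C6, C4 and C9 are joined by a triple bond, and the ring is gone. That means C6-C2 forms, C2-C4 breaks and C6-C9 breaks, all in the same step.

The forecaster pictured a bridged arrangement in which C2 would sit roughly midway between C4 and C6. It reasoned that the ring is a comfortable minimum for the molecule, so giving up that comfort with the new bond only partly made should be costly. The forecaster thought that the migrating vinyl group could spread charge over its own double bond, and that the carbonyl carbon should take up the incoming group readily. It reasoned that these helps would soften the cost, but that the bond breaking should outweigh the bond making and should still be demanding. For the geometry, the forecaster expected the ring bond from C6 to C9 to be stretched yet not severed at the top of the path. The new bond to C6 was expected to be long, since the forecaster pictured C2 as still bridging. The forecaster judged that the changes would be under way in both directions with neither complete, so it guessed a central transition state.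

Now to the calculated structure, bond by bond. At the saddle point the reacting atoms form a ring of four atoms, C2, C4, C9 and C6. The bond that carries the vinyl group to its new home comes out with a C6-C2 distance of 1.84 Å at the transition state, against a C6-C2 distance of 1.49 Å at the product end of the path. On this distance, the blind forecast of 2.00 Å for C6-C2 at the transition state is 0.16 Å longer than the calculated value. The bond that the vinyl group is leaving shows a C2-C4 distance of 1.80 Å, starting from a C2-C4 distance of 1.44 Å at the reactant end of the path. The ring bond to the carbonyl carbon starts with a C6-C9 distance of 1.43 Å, and the optimised saddle point has a C6-C9 distance of 2.61 Å at the transition state. The forecast of 1.85 Å for C6-C9 is 0.76 Å shorter than the calculated value.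

Distances are one way of asking how far each bond has come; bond orders are another. A word on terms: by bond order is meant the Wiberg bond order in the IAO basis, by charge the IAO charge, at B3LYP-D3(BJ)/def2-SVP. The calculation finds a bond order of 0.46 for C6-C2 at the transition state, a bond order of 0.50 for C2-C4 and a bond order of 0.12 for C6-C9. The bond between the two former ring carbons has a bond order of 1.92 for C4-C9. Put as progress, C6-C9 has made 91% of its change in bond order, while C2-C4 has made 55% of its change in bond order and C6-C2 has made 43% of its change in bond order. As to sequence, at the transition state, C6-C2 is less advanced than C6-C9, and C6-C9 is further along than C2-C4 at the transition state. Over the set, the three forming and breaking bonds have made 63% of their change in bond order on average at the transition state. Where that puts the saddle point along the path: the blind forecast that the transition state would be central does not hold: the transition state is late.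

What remains is the cost of getting there. For the energies, the level is ωB97M-V/def2-TZVP//B3LYP-D3(BJ)/def2-SVP in the gas phase and the energies are given in electronic energy, unless something else is named; a barrier is counted from the minimum at the reactant end of the path. The two ends of the path are separated by a -3.0 kcal/mol reaction energy in electronic energy between the minima at the two ends of the path at ωB97M-V/def2-TZVP//B3LYP-D3(BJ)/def2-SVP in the gas phase. The climb to the saddle point comes out as a barrier of 68.8 kcal/mol in electronic energy above the minimum at the reactant end of the path at ωB97M-V/def2-TZVP//B3LYP-D3(BJ)/def2-SVP in the gas phase. Against that number, the blind forecast of 42.0 kcal/mol for the barrier in electronic energy above the minimum at the reactant end of the path at ωB97M-V/def2-TZVP//B3LYP-D3(BJ)/def2-SVP in the gas phase lies 26.8 kcal/mol under the calculated value.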